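`O=[N+]([O-])c1cccc([C:7](=[O:9])[N-:5][N+:2]#[C:4]c2ccccc2)c1`

Look at the drawing with me before any number comes up. C4 carries a phenyl ring and is bonded to N2, which bears a positive formal charge. N2 is joined to N5, which bears a negative formal charge. N5 sits on C7, a carbonyl carbon with O9 on it, and C7 also carries a benzene ring with a nitro group in the meta position. So the chain of atoms from C4 to O9 has both of its ends on hand for a ring. Here is the step as drawn: `O=[N+]([O-])c1cccc([C:7](=[O:9])[N-:5][N+:2]#[C:4]c2ccccc2)c1>>O=[N+]([O-])c1cccc(-[c:7]2[o:9][c:4](-c3ccccc3)[n:2][n:5]2)c1`. As drawn, from left to right, this step is a ring closure of an N-acyl nitrile imine to a 1,3,4-oxadiazole. What is the new bond? C4-O9 forms. C7-O9 drops to a single bond, N2-C4 drops from a triple to a double bond, and N5-C7 gains double-bond character. The product holds a five-membered ring.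

Now you have two questions to keep in mind. How high is the saddle point on the way to that ring? And what becomes of that height when you change the kind of energy you quote? Let us fix the convention first: barriers are counted from the reactant at its lowest located minimum; unless something else is named they are given in electronic energy, in the gas phase, at ωB97M-V/def2-TZVP//B3LYP-D3(BJ)/def2-SVP. The calculation places the saddle point at a barrier of 5.7 kcal/mol in electronic energy above the reactant at its lowest located minimum at ωB97M-V/def2-TZVP//B3LYP-D3(BJ)/def2-SVP in the gas phase.

What is the next term to bring in? Zero-point energy is the vibrational energy that a molecule keeps even in its lowest vibrational state. With that term you have a barrier of 5.3 kcal/mol in electronic energy with zero-point energy above the reactant at its lowest located minimum at ωB97M-V/def2-TZVP//B3LYP-D3(BJ)/def2-SVP in the gas phase. Enthalpy comes next, and there the step shows a barrier of 4.7 kcal/mol in enthalpy above the reactant at its lowest located minimum at ωB97M-V/def2-TZVP//B3LYP-D3(BJ)/def2-SVP in the gas phase.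

And free energy? The harmonic treatment yields a barrier of 6.3 kcal/mol in free energy (harmonic, 1 atm) above the reactant at its lowest located minimum at ωB97M-V/def2-TZVP//B3LYP-D3(BJ)/def2-SVP in the gas phase. Treat the low modes in Grimme's way and you read a barrier of 6.0 kcal/mol in free energy (low modes after Grimme, 1 atm) above the reactant at its lowest located minimum at ωB97M-V/def2-TZVP//B3LYP-D3(BJ)/def2-SVP in the gas phase. What about the standard state? Switching it in the harmonic treatment brings you to a barrier of 6.3 kcal/mol in free energy (harmonic, 1 M) above the reactant at its lowest located minimum at ωB97M-V/def2-TZVP//B3LYP-D3(BJ)/def2-SVP in the gas phase. The same switch with Grimme's low modes brings you to a barrier of 6.0 kcal/mol in free energy (low modes after Grimme, 1 M) above the reactant at its lowest located minimum at ωB97M-V/def2-TZVP//B3LYP-D3(BJ)/def2-SVP in the gas phase.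

Where does the step lead? The step has a reaction energy of -38.4 kcal/mol in electronic energy between the minima at the two ends of the path at ωB97M-V/def2-TZVP//B3LYP-D3(BJ)/def2-SVP in the gas phase. It also has a reaction energy of -30.1 kcal/mol in electronic energy between the minima at the two ends of the path at B3LYP-D3(BJ)/def2-SVP in the gas phase.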